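What happens to the bonds in `Clc1cccc([C@H:8]([CH:7]=[CH2:3])[O:9][C:2](C(Cl)(Cl)Cl)=[NH:5])c1>>Clc1cccc(/[CH:8]=[CH:7]\[CH2:3][NH:5][C:2](C(Cl)(Cl)Cl)=[O:9])c1`, and what can I say about its barrier?

The bond N5-C3 has to be made and the bond O9-C8 has to be broken. As drawn, from left to right, this step is a [3,3]-sigmatropic rearrangement of an allylic imidate to an amide (the Overman type).

Start with the reactant. C8 is a stereocentre, and it carries one hydrogen, a meta-chlorophenyl group, the vinyl group made of C7 and C3, and the oxygen O9. O9 links C8 to C2, the imidate carbon. C2 carries a trichloromethyl group and is double-bonded to N5, and N5 bears one hydrogen. C3 is the terminal methylene carbon of the vinyl group. Read along the skeleton, N5, C2, O9, C8, C7 and C3 make a chain of six atoms, with N5 and C3 at its two ends and O9-C8 in its middle.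

In the product, C2-O9 rises to a double bond and N5-C2 drops to a single bond, giving an amide in which N5 bears C2, C3 and one hydrogen. C8-C7 rises to a double bond and C7-C3 drops to a single bond. C8 now bears the aryl group and one hydrogen, and its stereocentre is gone. C3 is a methylene carbon between N5 and C7. The new double bond is drawn cis, with the aryl group on C8 and C3 on C7 on the same side. At the saddle point of the calculation, the six reacting atoms form a ring in the chair form.

Gas phase, electronic energies, barriers from the reactant at its lowest located minimum; the geometries come from B3LYP-D3(BJ)/def2-SVP. -1.1 kcal/mol: by so much this step's barrier moves from M06-2X/def2-TZVP, 36.6 kcal/mol, to ωB97M-V/def2-TZVP, 35.5 kcal/mol. That move has a median of -2.1 kcal/mol in its class (211 steps computed alike) and runs from -3.0 kcal/mol to -1.3 kcal/mol in eight of ten: this step lies over the upper end of that span. With the median of the class added, the barrier at M06-2X/def2-TZVP met the one at ωB97M-V/def2-TZVP within 0.9 kcal/mol in eight of ten or more of the counted steps; the same sum and allowance serve for a next step computed alike. Left as it stands, this step's 36.6 kcal/mol at M06-2X/def2-TZVP lies 1.1 kcal/mol from its barrier at ωB97M-V/def2-TZVP; the class's median added gives a sum of 34.5 kcal/mol, 1.0 kcal/mol away: outside the allowance. This step is one of the 211 steps counted.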